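Which groups sit on the reacting atoms of `COC(=O)c1ccc(/[N:6]=[CH:9]/[C:8](C(=O)OC)=[N+:4]=[N-:5])cc1>>COC(=O)c1ccc(-[n:6]2[cH:9][c:8](C(=O)OC)[n:4][n:5]2)cc1`? C8 carries a methyl ester group and the diazo unit of N4 and N5, C9 carries one hydrogen, and N6 carries a benzene ring with a second methyl ester para to it.

The step drawn here, read from left to right, is a ring closure of an alpha-diazoimine to a 1,2,3-triazole.

What has to change? N6-N5 forms, and the open chain closes on itself. The product holds a five-membered ring of three nitrogens and two carbons.

What would one expect from these groups? The forecaster reasoned that the ester on C8 would stabilize the diazo group and make N5 a better acceptor, and that the two effects would roughly cancel in the barrier. It reasoned that the para ester on the aryl ring would leave N6 a bit less willing to donate toward N5, which should raise the barrier slightly. It pictured an early transition state with little charge buildup, and it expected the chain only to have to fold into a pentagon. The forecaster expected the step to run downhill. It reasoned that the aromatic stabilization of the new triazole would drive that release of energy, along with the change of the terminal unit of the diazo group into a normal ring bond, but it mistook that unit for a weak one, when N4-N5 is in fact a stronger bond in the diazo group than in the ring.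

How high is the climb, then? Barriers are counted from the reactant at its lowest located minimum; unless something else is named they are given in electronic energy, in the gas phase, at ωB97M-V/def2-TZVP//B3LYP-D3(BJ)/def2-SVP. The calculation gives a 10.1 kcal/mol barrier in electronic energy above the reactant at its lowest located minimum at ωB97M-V/def2-TZVP//B3LYP-D3(BJ)/def2-SVP in the gas phase. The blind forecast of 15.0 kcal/mol for the barrier in electronic energy above the reactant at its lowest located minimum at ωB97M-V/def2-TZVP//B3LYP-D3(BJ)/def2-SVP in the gas phase was 4.9 kcal/mol too high.

What does the kind of energy do to that number? With the zero-point term the saddle point stands at a 9.8 kcal/mol barrier in electronic energy with zero-point energy above the reactant at its lowest located minimum at ωB97M-V/def2-TZVP//B3LYP-D3(BJ)/def2-SVP in the gas phase. Next comes a 9.2 kcal/mol barrier in enthalpy above the reactant at its lowest located minimum at ωB97M-V/def2-TZVP//B3LYP-D3(BJ)/def2-SVP in the gas phase. The free energy of activation is the difference in free energy between the saddle point and the reactant, the quantity that enters a rate expression. Its harmonic value is a 10.6 kcal/mol barrier in free energy (harmonic, 1 atm) above the reactant at its lowest located minimum at ωB97M-V/def2-TZVP//B3LYP-D3(BJ)/def2-SVP in the gas phase. The other standard state has a 10.6 kcal/mol barrier in free energy (harmonic, 1 M) above the reactant at its lowest located minimum at ωB97M-V/def2-TZVP//B3LYP-D3(BJ)/def2-SVP in the gas phase. The treatment of the low modes brings a 10.5 kcal/mol barrier in free energy (low modes after Grimme, 1 atm) above the reactant at its lowest located minimum at ωB97M-V/def2-TZVP//B3LYP-D3(BJ)/def2-SVP in the gas phase. Both choices at once give a 10.5 kcal/mol barrier in free energy (low modes after Grimme, 1 M) above the reactant at its lowest located minimum at ωB97M-V/def2-TZVP//B3LYP-D3(BJ)/def2-SVP in the gas phase.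

How much hangs on the level of theory? On the geometries optimised at B3LYP-D3(BJ)/def2-SVP, the saddle point's and those of the minima on both sides, the barrier in electronic energy above the reactant at its lowest located minimum in the gas phase comes to 7.4 kcal/mol at B3LYP-D3(BJ)/def2-SVP, 6.8 kcal/mol at B3LYP-D3(BJ)/6-31G(d), 9.2 kcal/mol at ωB97X-D/def2-SVP and 10.1 kcal/mol at ωB97M-V/def2-TZVP. Two shifts can be read against the level of the geometries. Set against B3LYP-D3(BJ)/def2-SVP, B3LYP-D3(BJ)/6-31G(d)//B3LYP-D3(BJ)/def2-SVP moves the barrier, counted from the reactant at its lowest located minimum, by 0.7 kcal/mol, which counts as about the same, both in electronic energy in the gas phase. Set against B3LYP-D3(BJ)/def2-SVP, ωB97X-D/def2-SVP//B3LYP-D3(BJ)/def2-SVP raises the barrier, counted from the reactant at its lowest located minimum, by 1.8 kcal/mol, both in electronic energy in the gas phase.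

Where does the step lead? The path closes with a reaction energy in electronic energy between the minima at the two ends of the path at ωB97M-V/def2-TZVP//B3LYP-D3(BJ)/def2-SVP in the gas phase that comes to -17.6 kcal/mol. The separate molecules give a reaction energy in electronic energy between the separate, relaxed molecules of the two sides at ωB97M-V/def2-TZVP//B3LYP-D3(BJ)/def2-SVP in the gas phase that comes to -17.6 kcal/mol. The geometries' own level gives a reaction energy in electronic energy between the minima at the two ends of the path at B3LYP-D3(BJ)/def2-SVP in the gas phase that comes to -13.0 kcal/mol. The blind forecast of -40.0 kcal/mol for the reaction energy in electronic energy between the separate, relaxed molecules of the two sides at ωB97M-V/def2-TZVP//B3LYP-D3(BJ)/def2-SVP in the gas phase was 22.4 kcal/mol too low.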